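`Fc1cc([C:8](CCn2ccnc2)=[O:6])ccc1Cl.[MnH:5]<-1<-2(<-[C-]#[O+])(<-[P:2](CC[NH:7]1CC[P:3]2(C)C)(C)C)<-[C-]#[O+]`

The organic partner is an aryl ketone: C8 is double-bonded to O6 and bears a benzene ring with fluoro and chloro groups on neighbouring ring carbons, along with a chain that ends in an imidazole ring attached through a ring nitrogen. Its reaction partner is a manganese hydride, with H5 on Mn5 and H7 on the pincer nitrogen N7. The step is drawn here: `Fc1cc([C:8](CCn2ccnc2)=[O:6])ccc1Cl.[MnH:5]<-1<-2(<-[C-]#[O+])(<-[P:2](CC[NH:7]1CC[P:3]2(C)C)(C)C)<-[C-]#[O+]>>[Mn+:5]<-1<-2(<-[C-]#[O+])(<-[P:2](C)(C)CC[NH:7]1CC[P:3]2(C)C)<-[C-]#[O+].Fc1cc([C@@H:8](CCn2ccnc2)[O-:6])ccc1Cl`. In kind, the step is a hydride transfer from manganese to a carbonyl carbon, which gives an ion pair. In the drawing C8-H5 forms, and Mn5-H5 breaks. The source of the energies and coordinates is OrbMol v2, which is a neural network potential. The ligands of Mn5 at the start include two carbon monoxide ligands and an amine pincer with two dimethylphosphino arms. The two molecules make up one complex at the start. The complex was treated as a singlet at all three points.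

The forecaster had the drawing, the kind of step, the method and a note on the starting form, and no number. The forecaster judged H5 quite hydridic, as the compact, strongly donating dimethylphosphino arms made the metal electron-rich, and it reasoned that the carbon monoxide ligands drew density away yet stabilised the cation left behind. It reasoned that the fluoro and chloro substituents made C8 more electrophilic and helped to stabilise the developing alkoxide, and that the small methyl groups on phosphorus left easy access to the metal. It expected H7 to hydrogen-bond to O6 and guide the ketone into an outer-sphere approach, and it judged that contact, strengthening as charge built on O6, to be the main thing that made charge separation affordable in the gas phase. The forecaster judged the imidazole arm to play only a minor electrostatic role. It reasoned that separating charge cost energy, but that a tightly held pair and a partly relaxing five-coordinate cation kept the cost in check, and it expected a moderately uphill step with a modest barrier. From that uphill course, it expected a somewhat late saddle point, with Mn5-H5 clearly stretched and C8-H5 still well above its final length.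

What geometry did the calculation find for the moving hydrogen? C8-H5 measures 1.67 Å in the transition structure, and at the saddle point Mn5-H5 comes to 1.71 Å. The guess for C8-H5 at the transition state, 1.60 Å, came out 0.07 Å too short, and on Mn5-H5 at the transition state the forecaster named 1.75 Å, which is 0.04 Å too long. The angle Mn5-H5-C8 is 152° at the transition state. The contact on the amine side comes next: O6···H7 comes to 1.79 Å at the saddle, and N7-H7 is 1.03 Å at the saddle point. O6-C8 comes to 1.24 Å at the transition state. Around the metal, Mn5-N7 is 2.14 Å in the transition structure, and Mn5-P3 is 2.26 Å at the saddle point. No bond lengths are given for the start and the end, as too few were checked.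

What holds the ions together after the transfer? At the end H7 is still on N7 and holds O6, and the two ions lie together as a pair. The drawing omits it, but at the end H5 is still held by Mn5 as well.

How much energy does the step take? OrbMol v2 imitates ωB97M-V/def2-TZVPD, and a small network taught at this level on similar steps corrected the electronic energies. Zero-point energy is not part of the electronic energies, while a hydrogen moves in this step. Values are gas-phase electronic energy, measured from the first minimum. The reactant form faces a climb of 5.8 kcal/mol to the saddle point. The start is one located arrangement of the partners, in one conformer, which need not be the lowest. The second minimum sits 2.1 kcal/mol below the first. The product form faces a return barrier of 7.9 kcal/mol. The guess of 11.0 kcal/mol for the barrier came out 5.2 kcal/mol too high. The guess for the end minus the start, 6.0 kcal/mol, was 8.1 kcal/mol too high.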